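`CC(C)(C)[C@@:9]1(C(F)(F)F)[CH2:6][C:5](=O)[O:7]1>>CC(C)(C)[C:9](C(F)(F)F)=[O:7].O=[C:5]=[CH2:6]` and `CC(=O)OC[C@:9]1(C(F)(F)F)[CH2:6][C:5](=O)[O:7]1>>CC(=O)OC[C:9](C(F)(F)F)=[O:7].O=[C:5]=[CH2:6]`.

Taken from left to right as drawn, each of the two reactions is a [2+2] cycloreversion of a beta-lactone to a ketene and a carbonyl compound.

Both members start from the same four-membered lactone ring, and both end with the same small molecule, ketene, on the right-hand side. Each left-hand side holds one molecule, and each right-hand side holds two. Going round the ring, the atoms are C9, C6, C5 and O7. Two ring bonds are gone on the right-hand side: C6-C9 breaks and O7-C5 breaks. The other two ring bonds stay as links between their atoms and change in kind: C6-C5 rises to a double bond, and C9-O7 rises to a double bond. The ketene holds C5 and C6, and the ketone holds C9 and O7. The one group changed from one member to the other is the group on C9. The tert-butyl member has a tert-butyl group there. The acetoxymethyl member has an acetoxymethyl group there, bound through its methylene carbon, which carries the ester oxygen. In each member the group sits directly on C9, an atom whose bonds change: on a ring carbon on the left-hand side, and on the ketone carbon on the right-hand side.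

A reaction energy is, for both members, the difference between the separate, relaxed molecules of the two sides, left-hand side subtracted from right-hand side; structures are not part of the comparison: reactants and products are those of B3LYP-D3(BJ)/def2-SVP, and so are the harmonic frequencies; reaction energies are ranked with their signs, the more negative being the lower, and not ranked at 1.0 kcal/mol or less apart; the four reaction energies are computed at B3LYP-D3(BJ)/def2-SVP for the gas phase; each free energy is that of ideal gases at 1 atm and 298.15 K; where one molecule becomes two, vibration is traded for the free motion of a further molecule, and the entropy so gained puts the reaction energy in free energy below the electronic one.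

In electronic energy the reaction energy of the tert-butyl member is 31.8 kcal/mol and that of the acetoxymethyl member 36.4 kcal/mol, so that the tert-butyl member lies 4.6 kcal/mol lower.

The reaction energies in free energy are 14.1 kcal/mol (the tert-butyl member) and 18.5 kcal/mol (the acetoxymethyl member); the difference comes to 4.4 kcal/mol, and the lower value belongs to the tert-butyl member.

Run the acetoxymethyl member's reaction forwards and the tert-butyl member's backwards, on paper: the energy of that exchange is the acetoxymethyl member's reaction energy less the tert-butyl member's.

On going from electronic energy to free energy the reaction energy of the tert-butyl member shifts by -17.7 kcal/mol, the one of the acetoxymethyl member by -17.9 kcal/mol; the difference between the two changes by 0.2 kcal/mol, from +4.6 kcal/mol to +4.4 kcal/mol.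

The count for this class covers 170 pairs built from 138 reactions: 0.6 kcal/mol is the median size of a difference's change, 17.6 kcal/mol that of a reaction energy's shift; in eight pairs out of ten the change is 1.1 kcal/mol or less; of 136 pairs with a lower member in electronic energy, that member is still the lower in free energy in 124, the other one in none, and the call is too close in 12; this pair was itself counted for the class.

On a further pair from this class, the difference in electronic energy is kept as the estimate in free energy, with 1.1 kcal/mol either way covering eight cases out of ten; the lower member stays the lower in 124 of 136 pairs that can be ranked; one reaction energy alone shifts by 17.6 kcal/mol in the median, at least double the 0.6 kcal/mol of a difference; what is measured is the change of the kind of energy, not the error of the harmonic treatment.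

For this pair the rule is off by 0.2 kcal/mol, a miss within the 1.1 kcal/mol that covers eight pairs in ten; in electronic energy as in free energy, the lower reaction energy belongs to the tert-butyl member.

How often such an estimate holds was counted on some computed cases of the class; for further cases it may hold less often.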